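`Brc1ccc(-c2ccc[c:5]([N:3]=[N+:1]=[N-:6])[n:2]2)cc1`

An azide group sits on C5 of a pyridine ring, and the ring nitrogen N2 stands directly beside that carbon: `Brc1ccc(-c2ccc[c:5]([N:3]=[N+:1]=[N-:6])[n:2]2)cc1>>Brc1ccc(-c2ccc[c:5]3[n:3][n:1][n:6][n:2]23)cc1`. The step drawn here, read from left to right, is an azide-tetrazole ring closure.

The reactant is a pyridine with a substituent on each carbon flanking N2: the azide on C5 and, on the other side, a phenyl ring that carries bromine para to its link to the pyridine. The three ring carbons between these two substituted carbons each carry hydrogen. The azide is a chain of three nitrogens: N3 is bonded to C5, N1 in the middle carries the formal plus charge, and N6 at the end carries the formal minus charge. N2 bears no substituent in the reactant, and its two ring bonds go to C5 and to the carbon that holds the aryl group. The new bond is N2-N6, which joins the end of the azide chain to the ring nitrogen. C5-N3 gains double-bond character. The product has two fused rings: a five-membered tetrazole ring made up of C5, N3, N1, N6 and N2, which shares C5 and N2 with the six-membered ring. N2 is now bonded to three atoms: C5, N6 and the aryl-bearing carbon. The product as drawn carries no formal charges.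

No structure was relaxed in a solvent model: each such model acts on the gas-phase geometries as they are; every barrier here is an electronic energy at B3LYP-D3(BJ)/def2-SVP; a barrier is counted from the reactant at its lowest located minimum. In the gas phase this step's barrier is 20.8 kcal/mol; in a conductor-like polarizable continuum model of toluene it is 20.2 kcal/mol; that makes a shift of -0.6 kcal/mol. In the class as counted, 414 steps, the median of the shifts is -0.6 kcal/mol, and -0.9 kcal/mol to -0.2 kcal/mol is the span of eight in ten; this step, itself counted, lies within that span. If a further step of this class is in question, take 0.6 kcal/mol off its barrier in the gas phase to estimate the one in the conductor-like model of toluene, plus or minus 0.4 kcal/mol, the span's greatest distance from the median; the margin takes up the spread of the shift: how near a continuum model comes to a real solvent is another matter; at 0.4 kcal/mol the margin is over half of the median's 0.6 kcal/mol: the rule says which way the barrier shifts rather than how far. For the step at hand, 20.8 kcal/mol less 0.6 kcal/mol gives 20.2 kcal/mol, the very value computed in the conductor-like model of toluene, to the tenth; the barrier in the gas phase, left as it is, lies 0.6 kcal/mol from the value computed in the conductor-like model of toluene.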